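I begin with the ring of reacting atoms in `C1CC[CH:6]=[N+:1]([O-:5])C1.c1coc([C:4]#[N:8])n1>>c1coc([C:4]2=[N:8][C@@H:6]3CCCC[N:1]3[O:5]2)n1`: at the saddle point it has five atoms, O5, N1, C6, N8 and C4.

The step drawn here, read from left to right, is a 1,3-dipolar cycloaddition of a nitrone to a cyano group.

I read the left side. In `[O-:5][N+:1]1=[CH:6]CCCC1`, C6 carries one hydrogen and is double-bonded to N1. N1 bears the positive charge and O5 the negative one. In `[N:8]#[C:4]c1ncco1`, C4 is triple-bonded to N8 and attached to a ring that holds oxygen and nitrogen. Now the right side. In `c1coc([C:4]2=[N:8][C@@H:6]3CCCC[N:1]3[O:5]2)n1`, C6 is bonded to both N1 and N8, and O5 links N1 to C4. Two bonds form: C6-N8 and O5-C4. C6-N1 drops to a single bond. N8-C4 drops to a double bond.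

The saddle point and the minima on both sides were optimised at B3LYP-D3(BJ)/def2-SVP in the gas phase. Every other level here is a single point on those structures. I have two questions. How high is the barrier at each level? And how far does each value lie from the one at the geometry's own level?

Energies are given in electronic energy at B3LYP-D3(BJ)/def2-SVP in the gas phase and a barrier is counted from the separated molecules, unless something else is named.

I start with the level of the geometry itself. The calculation finds a 6.0 kcal/mol barrier above the separated molecules, in electronic energy at B3LYP-D3(BJ)/def2-SVP in the gas phase. Now I go through the single points, one functional after another. I open with a 5.5 kcal/mol barrier above the separated molecules, in electronic energy at B3LYP-D3(BJ)/6-31G(d)//B3LYP-D3(BJ)/def2-SVP in the gas phase. Next comes a 5.4 kcal/mol barrier above the separated molecules, in electronic energy at M06-2X/6-31G(d)//B3LYP-D3(BJ)/def2-SVP in the gas phase. Then I have a 9.7 kcal/mol barrier above the separated molecules, in electronic energy at M06-2X/def2-TZVP//B3LYP-D3(BJ)/def2-SVP in the gas phase. That leaves a 7.1 kcal/mol barrier above the separated molecules, in electronic energy at ωB97X-D/def2-SVP//B3LYP-D3(BJ)/def2-SVP in the gas phase.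

What separates the two ends of the step? I keep the same order. The geometry's own level has a reaction energy that comes to -27.3 kcal/mol between the separate, relaxed molecules of the two sides, in electronic energy at B3LYP-D3(BJ)/def2-SVP in the gas phase. The single points begin with a reaction energy that comes to -27.5 kcal/mol between the separate, relaxed molecules of the two sides, in electronic energy at B3LYP-D3(BJ)/6-31G(d)//B3LYP-D3(BJ)/def2-SVP in the gas phase. Next stands a reaction energy that comes to -33.3 kcal/mol between the separate, relaxed molecules of the two sides, in electronic energy at M06-2X/6-31G(d)//B3LYP-D3(BJ)/def2-SVP in the gas phase. Then I write down a reaction energy that comes to -27.0 kcal/mol between the separate, relaxed molecules of the two sides, in electronic energy at M06-2X/def2-TZVP//B3LYP-D3(BJ)/def2-SVP in the gas phase. I close this list with a reaction energy that comes to -32.9 kcal/mol between the separate, relaxed molecules of the two sides, in electronic energy at ωB97X-D/def2-SVP//B3LYP-D3(BJ)/def2-SVP in the gas phase.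

Now the second question. I set each barrier against the geometry's own level, in the same order.

Going from B3LYP-D3(BJ)/def2-SVP to B3LYP-D3(BJ)/6-31G(d)//B3LYP-D3(BJ)/def2-SVP, in electronic energy in the gas phase, moves the barrier, counted from the separated molecules, by 0.5 kcal/mol: the two values count as about the same. I move on to the next level. Going from B3LYP-D3(BJ)/def2-SVP to M06-2X/6-31G(d)//B3LYP-D3(BJ)/def2-SVP, in electronic energy in the gas phase, moves the barrier, counted from the separated molecules, by 0.6 kcal/mol: the two values count as about the same. I keep going. Going from B3LYP-D3(BJ)/def2-SVP to M06-2X/def2-TZVP//B3LYP-D3(BJ)/def2-SVP, in electronic energy in the gas phase, raises the barrier, counted from the separated molecules, by 3.7 kcal/mol. One level remains. Going from B3LYP-D3(BJ)/def2-SVP to ωB97X-D/def2-SVP//B3LYP-D3(BJ)/def2-SVP, in electronic energy in the gas phase, raises the barrier, counted from the separated molecules, by 1.1 kcal/mol.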